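Start with the groups, as drawn in `C[Si](C)(C)C[C:5]1=[C:6](C)[CH2:3][N:8]=[N:1][CH2:7]1>>C[Si](C)(C)C[C:5]([C:6](C)=[CH2:3])=[CH2:7].[N:1]#[N:8]`: C5 carries a trimethylsilylmethyl group, C6 carries a methyl group, and these two carbons share the carbon-carbon double bond of the ring. Next to them stand two bare methylene carbons, C7 on C5 and C3 on C6, and each of those is bonded to a nitrogen, C7 to N1 and C3 to N8.

The step drawn here, read from left to right, is a retro-Diels-Alder loss of dinitrogen from a 3,6-dihydropyridazine to a diene.

Note for later: the reactant `C[C:6]1=[C:5](C[Si](C)(C)C)[CH2:7][N:1]=[N:8][CH2:3]1` is a six-membered ring of four carbons and two nitrogens, and going round it the order is C5, C6, C3, N8, N1, C7. Its two double bonds are C5-C6 and N8-N1. N1 and N8 carry no hydrogen and no substituent, and each has just its ring neighbours. C3 and C7 carry two hydrogens each and nothing else. The two halves of the ring differ in one thing only: the group on C5 against the group on C6. The silicon stands one methylene away from C5 and carries three methyl groups.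

Six bonds change in this step. C7-N1 breaks. C3-N8 breaks. Those are the two carbon-nitrogen bonds of the molecule, and no other bond breaks. C7-C5 rises to a double bond, and C6-C3 rises to a double bond. C5-C6 drops to a single bond. N8-N1 rises to a triple bond. No bond to silicon changes, and no bond to hydrogen changes. No pair of atoms unbonded in the reactant ends up bonded.

One molecule gives two: the ring is gone, leaving dinitrogen `N#N` and the open-chain diene `[CH2:3]=[C:6](C)[C:5](=[CH2:7])C[Si](C)(C)C`, in which C3 and C7 are now methylene ends.

Counted from the reactant at its lowest located minimum; in this class one molecule passes through the saddle point; all at B3LYP-D3(BJ)/def2-SVP, geometries and harmonic frequencies too, as an ideal gas at 298.15 K and 1 atm. From electronic to Gibbs free energy a barrier adds three changes: zero-point energy, thermal enthalpy, and entropy times minus the temperature. A correction of -2.0 kcal/mol leads from 12.5 kcal/mol in electronic energy to 10.5 kcal/mol in free energy. By itself the entropy term is -0.3 kcal/mol: on one molecule's way to the saddle point, translation and nearly all rotation stay as they were. In the 337 reactions counted for this class the median correction is -1.9 kcal/mol, four in five from -2.3 kcal/mol to -1.3 kcal/mol; here it lies inside that range. For a further reaction of the class: its electronic barrier less 1.9 kcal/mol, margin 0.6 kcal/mol: enough in at least four of five counted reactions. For this reaction the median correction gives 10.6 kcal/mol, the computed barrier 10.5 kcal/mol: a gap of 0.1 kcal/mol, inside the margin.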